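What did the forecaster see first in `CN1[CH2:5][CH:7]=[C:4](c2ccoc2)[CH2:9]1>>Cn1[cH:5][cH:7][c:4](-c2ccoc2)[cH:9]1.[H][H]`? It thought of the two saturated ring carbons C5 and C9.

As drawn, from left to right, this step is a loss of dihydrogen from a five-membered ring (a 1,4-elimination across the ring).

The drawing settles the inventory. C5 and C9 are both bonded to the ring nitrogen, which carries a methyl group. C5 bears H5, C9 bears H9, and C4 carries the furan ring. H5-H9 forms, while H5-C5 and C9-H9 break.

What should the height of the barrier depend on? The forecaster reasoned that two strong carbon-hydrogen bonds would have to lengthen before the new bond between the hydrogens and the conjugated ring paid anything back. It judged that the ring nitrogen and the furan ring would matter less than the reorganisation at C5, C9 and the two hydrogens. From that it arrived at a figure for the barrier. What should the saddle point look like? The forecaster pictured a nearly symmetric structure with both carbon-hydrogen bonds stretched. It reasoned that the C9 side might be marginally more advanced. It mistakenly took this to mean that C9-H9 would be slightly shorter than H5-C5, though a breaking bond that is more advanced is longer. The forecaster concluded that the transition state would lie midway between reactant and product.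

Each of those claims needs its own test, and the sceptic's opening question is whether a single event links the two ends at all. The path runs in one stage, and the saddle point carries a single imaginary frequency of 1643i cm-1.

How far do the two carbon-hydrogen bonds stretch? That question needs a baseline, and the calculation supplies H5-C5 measuring 1.12 Å at the reactant end of the path and C9-H9 measuring 1.12 Å. Then comes H5-C5 measuring 1.51 Å at the transition state, and the forecast of 1.50 Å for H5-C5 was 0.01 Å too short, which counts as a hit. On the other side of the ring stands C9-H9 measuring 1.49 Å, and the forecast of 1.47 Å for C9-H9 was 0.02 Å too short, which counts as a hit. H5-C5 at the transition state, 1.51 Å, and C9-H9, 1.49 Å, are about the same.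

And the two hydrogens, how close have they come? The optimised structure has H5-H9 measuring 1.12 Å at the transition state, and the path ends with H5-H9 measuring 0.76 Å at the product end of the path.

Distances alone leave open how much of each bond has been made or lost, so a second measure is needed. Bond orders are Wiberg bond orders in the IAO basis and charges are IAO charges, at B3LYP-D3(BJ)/def2-SVP. The bonds being broken stand at a bond order of 0.47 for H5-C5 at the transition state and a bond order of 0.49 for C9-H9, and the new one has a bond order of 0.39 for H5-H9. Inside the ring, the computed structure shows a bond order of 1.22 for C5-C7, a bond order of 1.17 for C4-C9 and a bond order of 1.58 for C7-C4.

What do those orders amount to as progress? H5-C5 has made 49% of its change in bond order, and C9-H9 has made 47% of its change in bond order. H5-C5 and C9-H9 are about equally far along at the transition state. H5-H9 has made 39% of its change in bond order at the transition state. Along the route itself, along the path H5-C5 and C9-H9 change together, and along the path H5-C5 and H5-H9 change together.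

Which motion carries the imaginary mode? Of the stretching of the three forming and breaking bonds in the imaginary mode, H5-H9 makes up 58%. Of the stretching of the three forming and breaking bonds in the imaginary mode, H5-C5 makes up 21%, and of the stretching of the three forming and breaking bonds in the imaginary mode, C9-H9 makes up 21%.

What happens to the charge on the departing hydrogens? The calculation starts from H5 with a charge of 0.10 e at the reactant end of the path and arrives at H5 with a charge of -0.03 e at the transition state. The second hydrogen goes from H9 with a charge of 0.09 e at the reactant end of the path to H9 with a charge of -0.01 e at the transition state. The carbons they leave go from C5 with a charge of -0.13 e at the reactant end of the path to C5 with a charge of -0.08 e at the transition state, and from C9 with a charge of -0.13 e at the reactant end of the path to C9 with a charge of -0.09 e at the transition state.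

Where on the path, then, does this structure stand? The three forming and breaking bonds have made 45% of their change in bond order on average, with a synchronicity of 0.94 at the transition state. The blind forecast that the transition state would be central holds: this is a central transition state.

What remains is the price of the step, and that needs a convention. The level is ωB97M-V/def2-TZVP//B3LYP-D3(BJ)/def2-SVP in the gas phase and the energies are given in free energy (harmonic, 1 atm), unless something else is named; a barrier is counted from the minimum at the reactant end of the path. The overall balance is a reaction energy in free energy (harmonic, 1 atm) between the minima at the two ends of the path at ωB97M-V/def2-TZVP//B3LYP-D3(BJ)/def2-SVP in the gas phase that comes to -4.2 kcal/mol. The climb itself comes out as a barrier in free energy (harmonic, 1 atm) above the minimum at the reactant end of the path at ωB97M-V/def2-TZVP//B3LYP-D3(BJ)/def2-SVP in the gas phase that comes to 43.7 kcal/mol. The blind forecast of 42.0 kcal/mol for the barrier in free energy (harmonic, 1 atm) above the minimum at the reactant end of the path at ωB97M-V/def2-TZVP//B3LYP-D3(BJ)/def2-SVP in the gas phase was 1.7 kcal/mol too low, which counts as a hit.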